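`O=[C:6]([N-:2][Cl:8])[C:9]1(c2ccccc2Cl)CCC1`

Three bonds have to change: C9-N2 forms, C9-C6 breaks and N2-Cl8 breaks. I write the step out: `O=[C:6]([N-:2][Cl:8])[C:9]1(c2ccccc2Cl)CCC1>>O=[C:6]=[N:2][C:9]1(c2ccccc2Cl)CCC1.[Cl-:8]`. As drawn, from left to right, this step is a Hofmann rearrangement of an N-haloamide anion to an isocyanate and a halide ion.

I read the left side now. C6 carries the oxygen as a carbonyl group. N2 is bonded to C6, holds Cl8 and bears the negative charge. That is my starting anion. The molecule also holds a four-membered carbon ring and a chlorophenyl group. C9 is a member of the carbon ring, and the chlorophenyl group is attached to it. C9 has four neighbours: C6, two ring carbons and one aryl carbon. It carries no hydrogen. The chlorine on the aryl ring has no label, and none of its bonds changes.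

Now the right side. C9 has N2 as a neighbour in the place of C6. Its two ring carbons and its aryl carbon stay. N2 keeps its bond to C6. C6-N2 rises to a double bond. The oxygen stays on C6. Cl8 stands alone as an anion. I count one negative charge on each side. Both rings come through the drawing intact. I commit to that ledger and move on to the path.

Now I need energies and bond orders. Here the level is B3LYP-D3(BJ)/ma-def2-SVP (with p functions on hydrogen) in a conductor-like polarizable continuum model of water, energies are told in electronic energy and a barrier is measured from the minimum at the reactant end of the path, save where something else is named; the geometries were optimised in that medium too. Also, by bond order is meant the Wiberg bond order in the IAO basis, by charge the IAO charge.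

I start from the reactant end. C9, N2 and Cl8 are the atoms I watch, with C6 beside them. The point at 26% of the stretch of the path in which the bonds change has an electronic energy at B3LYP-D3(BJ)/ma-def2-SVP (with p functions on hydrogen) in a conductor-like polarizable continuum model of water of 14.3 kcal/mol above the minimum at the reactant end of the path, with 2.24 Å for C9-N2 (bond order 0.14), 1.75 Å for C9-C6 (0.63), 2.30 Å for N2-Cl8 (0.50).

Where does the transition state lie? The transition state lies at 33% of the stretch of the path in which the bonds change.

How high does that top stand? The calculation gives a barrier of 15.4 kcal/mol above the minimum at the reactant end of the path, in electronic energy at B3LYP-D3(BJ)/ma-def2-SVP (with p functions on hydrogen) in a conductor-like polarizable continuum model of water. Beside it stands a barrier of 24.0 kcal/mol above the minimum at the reactant end of the path, in electronic energy at ωB97M-V/def2-TZVP//B3LYP-D3(BJ)/ma-def2-SVP (with p functions on hydrogen) in a conductor-like polarizable continuum model of water.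

How far have the three bonds moved at that point? At the transition state the three forming and breaking bonds stand, on average, at 43% of their change in bond order; under 40% counts as early and over 60% as late, so it is central; the per cent of the stretch measures something else, the place on the way.

Do they change at one time, or one after the other? Along the path C9-N2 lags behind C9-C6, and along the path C9-N2 lags behind N2-Cl8.

I turn to C9-N2 again, and to N2-Cl8 and C9-C6 with it. The point at 75% of the stretch of the path in which the bonds change has an electronic energy at B3LYP-D3(BJ)/ma-def2-SVP (with p functions on hydrogen) in a conductor-like polarizable continuum model of water of 10.9 kcal/mol below the minimum at the reactant end of the path, with 1.74 Å for C9-N2 (bond order 0.67), 2.16 Å for C9-C6 (0.10), 2.91 Å for N2-Cl8 (0.01). At 75% of that stretch the path is not yet at its end: the energy there lies 35.1 kcal/mol above the minimum at the product end of the path. The step has a reaction energy that comes to -46.0 kcal/mol between the minima at the two ends of the path, in electronic energy at B3LYP-D3(BJ)/ma-def2-SVP (with p functions on hydrogen) in a conductor-like polarizable continuum model of water. With the geometries unchanged, a better level, ωB97M-V/def2-TZVP, gives this step a reaction energy of -38.5 kcal/mol.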